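The forecaster in this case had the drawn structures and nothing from the calculation. It could see the reactant, `[C-:9]#[N+:1][c:3]1cccc(-c2ccc(Br)cc2)c1`, and the product, `[N:1]#[C:9][c:3]1cccc(-c2ccc(Br)cc2)c1`, and it was told which bonds change, at what level and in what medium. It had no energy, no distance and no bond order. The drawing itself is simple to read. The molecule has two linked rings. One ring carries a bromine para to the link, and the other carries the isocyano group meta to the link. The ring carbon that holds this group is C3. In the reactant C3 is joined to N1, which is joined to C9 by a triple bond, with a formal positive charge on N1 and a formal negative charge on C9. In the product C3 is joined to C9, C9 is joined to N1 by a triple bond, and the formal charges are gone. C3-C9 forms and C3-N1 breaks.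

The step drawn here, read from left to right, is a rearrangement of an isocyanide to a nitrile.

The forecaster pictured a three-membered arrangement at the saddle point with C3 partially bonded to both N1 and C9. It reasoned that the triple bond would have to bend severely there and that both partial bonds would be long and weak. The forecaster assumed that the bromophenyl group meta to C3 would have a small effect on the barrier. It expected a barrier close to that of a plain aryl isocyanide. For the geometry, the forecaster expected the forming C3-C9 distance and the breaking C3-N1 distance to be nearly equal, with both longer than normal single bonds. The forecaster reasoned that the step would be exothermic and that the two partial bonds would differ by a small margin. It concluded that the transition state would be central.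

The calculation locates a saddle point with a single imaginary frequency of 396i cm-1, and the path has a single stage. The bond that must break is a natural place to begin. The calculation starts this bond from C3-N1 at 1.38 Å at the reactant end of the path and arrives at C3-N1 at 1.79 Å at the transition state. The forecast of 1.88 Å for C3-N1 came out 0.09 Å too long, which counts as a hit. The forming bond ends the path with C3-C9 at 1.44 Å at the product end of the path, and the saddle structure has C3-C9 at 1.64 Å at the transition state. The forecast of 1.85 Å for C3-C9 came out 0.21 Å too long. Turning to the motion across the saddle point, C3-N1 makes up 80% of the stretching of the two forming and breaking bonds in the imaginary mode, and C3-C9 makes up 20% of the stretching of the two forming and breaking bonds in the imaginary mode.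

How high is that saddle point? The level is ωB97M-V/def2-TZVP//B3LYP-D3(BJ)/def2-SVP in the gas phase and the energies are given in free energy (low modes after Grimme, 1 M), unless something else is named; a barrier is counted from the minimum at the reactant end of the path. On the geometries optimised at B3LYP-D3(BJ)/def2-SVP, the saddle point's and those of the minima on both sides, the barrier in free energy (low modes after Grimme, 1 M) above the minimum at the reactant end of the path in the gas phase comes to 40.7 kcal/mol at B3LYP-D3(BJ)/def2-SVP, 37.5 kcal/mol at B3LYP-D3(BJ)/6-31G(d), 36.6 kcal/mol at M06-2X/def2-TZVP, 37.5 kcal/mol at ωB97X-D/def2-TZVP and 35.7 kcal/mol at ωB97M-V/def2-TZVP. The blind forecast of 37.0 kcal/mol for the barrier in free energy (low modes after Grimme, 1 M) above the minimum at the reactant end of the path at ωB97M-V/def2-TZVP//B3LYP-D3(BJ)/def2-SVP in the gas phase came out 1.3 kcal/mol too high, which counts as a hit. The step as drawn comes to a reaction energy in free energy (low modes after Grimme, 1 M) between the minima at the two ends of the path at ωB97M-V/def2-TZVP//B3LYP-D3(BJ)/def2-SVP in the gas phase that comes to -19.2 kcal/mol.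

Does the surrounding medium move the climb? Two continuum treatments speak to that question. Going from the gas phase to the SMD (solvation model based on density) continuum model of acetonitrile at B3LYP-D3(BJ)/def2-SVP, in electronic energy, moves the barrier, counted from the reactant at its lowest located minimum, by 0.5 kcal/mol, which counts as about the same. Going from the gas phase to the SMD (solvation model based on density) continuum model of toluene at B3LYP-D3(BJ)/def2-SVP, in electronic energy, moves the barrier, counted from the reactant at its lowest located minimum, by 0.3 kcal/mol, which counts as about the same.

What remains is the electronic picture of the saddle point and its place along the path. Bond orders are Wiberg bond orders in the IAO basis and charges are IAO charges, at B3LYP-D3(BJ)/def2-SVP. The charges can be followed atom by atom. For the migrating ring carbon, the calculation sets C3 with a charge of 0.09 e at the reactant end of the path beside C3 with a charge of 0.10 e at the transition state. For the nitrogen, it sets N1 with a charge of -0.10 e at the reactant end of the path beside N1 with a charge of -0.17 e at the transition state. For the carbon at the end of the isocyano group, it sets C9 with a charge of -0.07 e at the reactant end of the path beside C9 with a charge of -0.07 e at the transition state.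

The two changing bonds can then be read at the saddle point, where the optimised structure has a bond order of 0.68 for C3-C9 and a bond order of 0.45 for C3-N1. C3-C9 stands at 62% of its change in bond order, and C3-N1 stands at 59% of its change in bond order. The two forming and breaking bonds have made 61% of their change in bond order on average, and the calculation gives a synchronicity of 0.98 at the transition state. As to the position of the saddle point along the path, the blind forecast that the transition state would be central does not hold: this is a late transition state.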